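`c1ccc(O[c:4]2[n:11][n:10][cH:6][n:7][n:2]2)cc1.[CH:8]#[CH:1]`

Look first at what sits on the two ring carbons. C4 carries the phenoxy group through its oxygen, with N2 and N11 as ring neighbours; C6 carries a hydrogen, with N7 and N10 beside it. The ring has six atoms, four of them nitrogen. The other partner is acetylene, with one hydrogen on each of C1 and C8. Here is the step: `c1ccc(O[c:4]2[n:11][n:10][cH:6][n:7][n:2]2)cc1.[CH:8]#[CH:1]>>c1ccc(O[C@:4]23[N:11]=[N:10][C@H:6]([N:7]=[N:2]2)[CH:1]=[CH:8]3)cc1`. The step drawn here, read from left to right, is a Diels-Alder reaction of an azine with an alkyne.

What must change? C4-C8 and C6-C1 form. C8-C1 goes from a drawn triple bond to a drawn double bond. N2-N7 and N11-N10 each rise to a double bond, while C4-N2, C4-N11, N7-C6 and N10-C6 each drop to a single bond.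

How high should the barrier be? The forecaster reasoned that the nitrogen-rich ring would accept electron density from the alkyne. The forecaster argued that the phenoxy oxygen would donate into that ring and push the barrier up somewhat. Acetylene was expected to be an unactivated partner with a moderate orbital gap.

And the reaction energy? The forecaster reasoned that two new carbon-carbon sigma bonds would outweigh the lost alkyne pi bond and the ring's delocalization. The bicyclic product was expected to store some energy in its two azo groups. The forecaster concluded that the step would release less energy than an all-carbon cycloaddition.

Now, what does the calculation say? The level is ωB97M-V/def2-TZVP//B3LYP-D3(BJ)/def2-SVP in the gas phase, the energies are given in electronic energy and a barrier is counted from the separated molecules, unless something else is named. For this saddle point you find a barrier that comes to 19.0 kcal/mol in electronic energy above the separated molecules at ωB97M-V/def2-TZVP//B3LYP-D3(BJ)/def2-SVP in the gas phase. The blind forecast of 24.0 kcal/mol for the barrier in electronic energy above the separated molecules at ωB97M-V/def2-TZVP//B3LYP-D3(BJ)/def2-SVP in the gas phase turned out 5.0 kcal/mol too high.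

What happens when you leave the bare electronic energy? Zero-point energy comes next, with a barrier that comes to 20.2 kcal/mol in electronic energy with zero-point energy above the separated molecules at ωB97M-V/def2-TZVP//B3LYP-D3(BJ)/def2-SVP in the gas phase. Enthalpy brings a barrier that comes to 19.1 kcal/mol in enthalpy above the separated molecules at ωB97M-V/def2-TZVP//B3LYP-D3(BJ)/def2-SVP in the gas phase. Free energy is the next kind, and there the calculation has a barrier that comes to 31.6 kcal/mol in free energy (harmonic, 1 atm) above the separated molecules at ωB97M-V/def2-TZVP//B3LYP-D3(BJ)/def2-SVP in the gas phase.

What about the soft vibrations? The treatment of low modes after Grimme gives each vibration an entropy between that of a harmonic oscillator and that of a free rotor, the softer the vibration the closer to the rotor, while zero-point energy and enthalpy stay harmonic. Treated that way, the saddle point has a barrier that comes to 31.4 kcal/mol in free energy (low modes after Grimme, 1 atm) above the separated molecules at ωB97M-V/def2-TZVP//B3LYP-D3(BJ)/def2-SVP in the gas phase. Last comes the standard state: the harmonic treatment gives a barrier that comes to 29.7 kcal/mol in free energy (harmonic, 1 M) above the separated molecules at ωB97M-V/def2-TZVP//B3LYP-D3(BJ)/def2-SVP in the gas phase, and the treatment after Grimme gives a barrier that comes to 29.5 kcal/mol in free energy (low modes after Grimme, 1 M) above the separated molecules at ωB97M-V/def2-TZVP//B3LYP-D3(BJ)/def2-SVP in the gas phase.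

Where does the step lead? The calculation reports a reaction energy of -32.5 kcal/mol in electronic energy between the minima at the two ends of the path at B3LYP-D3(BJ)/def2-SVP in the gas phase. The step also shows a reaction energy of -33.3 kcal/mol in electronic energy between the minima at the two ends of the path at ωB97M-V/def2-TZVP//B3LYP-D3(BJ)/def2-SVP in the gas phase. You also find a reaction energy of -38.5 kcal/mol in electronic energy between the separate, relaxed molecules of the two sides at ωB97M-V/def2-TZVP//B3LYP-D3(BJ)/def2-SVP in the gas phase. The blind forecast of -27.0 kcal/mol for the reaction energy in electronic energy between the separate, relaxed molecules of the two sides at ωB97M-V/def2-TZVP//B3LYP-D3(BJ)/def2-SVP in the gas phase turned out 11.5 kcal/mol too high.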